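Start with what sits at the reacting atoms in `C[n:4]1[n:6][n:8][c:7](-c2ccc(C(F)(F)F)o2)[n:5]1>>C[N-:4][N+:5]#[C:7]c1ccc(C(F)(F)F)o1.[N:6]#[N:8]`: a methyl group on N4 and a furan ring on C7. As drawn, from left to right, this step is a loss of dinitrogen from a 2-substituted tetrazole to a nitrile imine.

The reactant is a tetrazole, a ring of five atoms, four nitrogens and one carbon, running N4, N6, N8, C7, N5 and back to N4. N4 carries the methyl group and has N6 and N5 as its ring neighbours. C7 is the ring's one carbon, and it is joined to a furan carbon next to the furan oxygen. The trifluoromethyl group stands on the other furan carbon next to that oxygen. N5, N6 and N8 carry no substituent.

Two bonds break: C7-N8 and N4-N6. With both cut, the N6-N8 pair stands alone as dinitrogen, drawn with a triple bond between N6 and N8. The other product is an open chain running from the methyl group through N4 and N5 to C7 and on to the furan. In that chain, C7-N5 is drawn as a triple bond and N5-N4 as a single bond. N4 bears a formal negative charge and N5 a formal positive charge, and the product has no net charge.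

As its zero a barrier has the reactant at its lowest located minimum; every barrier here is an electronic energy at B3LYP-D3(BJ)/def2-SVP; the geometries are those optimised in the gas phase, and a solvent model enters by single-point energies on them. The barrier of this step is 44.2 kcal/mol in the gas phase, 47.8 kcal/mol in a conductor-like polarizable continuum model of acetonitrile; that makes a shift of +3.6 kcal/mol. Taking the 274 counted steps of the class together, the median shift of the barrier is +3.0 kcal/mol; eight of ten lie between +1.0 kcal/mol and +3.6 kcal/mol; this step, itself counted, lies at the upper edge of that span. Where a further step of this class comes in, add 3.0 kcal/mol to the value in the gas phase, and the result estimates that step's barrier in the conductor-like model of acetonitrile; that estimate has a margin of 2.0 kcal/mol (so far does the span reach from its median); such a margin leaves the continuum model's own error aside; more than half of the median shift is margin here (2.0 kcal/mol of 3.0 kcal/mol): the direction carries to a further step, the size much less so. For the step at hand, 44.2 kcal/mol plus 3.0 kcal/mol gives 47.2 kcal/mol; in the conductor-like model of acetonitrile the calculation finds 47.8 kcal/mol, so that 0.6 kcal/mol lies between the two, inside the margin; had nothing been added, 3.6 kcal/mol would lie between the two.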